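`O=[C:9]1[CH:8]=[CH:3][C@@H:5]1C(F)(F)F>>O=[C:9]=[CH:8]/[CH:3]=[CH:5]/C(F)(F)F`

`O=[C:9]1[CH:8]=[CH:3][C@H:5]1c1cccnc1>>O=[C:9]=[CH:8]/[CH:3]=[CH:5]/c1cccnc1`

One class holds both reactions shown: taken from left to right as drawn, either one is an electrocyclic ring opening of a cyclobutenone to a vinylketene.

A single group separates the two cases: the trifluoromethyl member bears a trifluoromethyl group on C5, and the 3-pyridyl member bears a 3-pyridyl group at that same atom. The left-hand side of each reaction is a four-membered carbon ring, made up of C9, C8, C3 and C5. In this ring, C9 is the carbonyl carbon, C8 and C3 share the ring's double bond, and C5 is the saturated carbon, bonded to C9, C3, one hydrogen and the group. The right-hand side of each reaction is an open chain that runs from the oxygen through C9, C8 and C3 to C5. For both members the drawn changes are the same. C9-C5 breaks, and the four-membered ring is gone. C9-C8 rises to a double bond, so C9 carries two double bonds, one to oxygen and one to C8. C3-C5 rises to a double bond, and C8-C3 drops to a single bond. The changed group stands directly on C5, an atom whose bonds change, on both sides of both reactions. On the left-hand side, C5 is the ring carbon joined to C9 and C3; on the right-hand side, it is the chain's end carbon, doubly bonded to C3.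

For both members the reaction energy is taken between the reactant and the product, each at its lowest located minimum, right-hand side less left-hand side; which member has the lower, that is the more negative, reaction energy is said only for differences above 1.0 kcal/mol; structures are not part of the comparison: reactants and products are those optimised at B3LYP-D3(BJ)/def2-SVP for both levels; the reaction energies compared are electronic ones, for the gas phase. At B3LYP/def2-SVP the trifluoromethyl member shows a reaction energy of -8.7 kcal/mol, the 3-pyridyl member one of -12.0 kcal/mol; the two differ by 3.3 kcal/mol, with the 3-pyridyl member the lower. The reaction energies at B3LYP-D3(BJ)/def2-SVP are -7.7 kcal/mol (the trifluoromethyl member) and -10.8 kcal/mol (the 3-pyridyl member); the two differ by 3.1 kcal/mol, with the 3-pyridyl member the lower. Subtracting the trifluoromethyl member's reaction energy from the 3-pyridyl member's gives the energy of a formal exchange: the 3-pyridyl member's reaction forwards, the trifluoromethyl member's backwards. On going from B3LYP/def2-SVP to B3LYP-D3(BJ)/def2-SVP the reaction energy of the trifluoromethyl member shifts by +1.0 kcal/mol, the one of the 3-pyridyl member by +1.2 kcal/mol; the difference was -3.3 kcal/mol and becomes -3.1 kcal/mol: a change of 0.2 kcal/mol. The count for this class covers 350 pairs built from 307 reactions: this change of level shifts a reaction energy by 0.6 kcal/mol and the difference within a pair by 0.4 kcal/mol, median sizes; in eight pairs out of ten the difference changes by at most 0.8 kcal/mol; a lower member can be named at B3LYP/def2-SVP in 253 pairs: at B3LYP-D3(BJ)/def2-SVP the same member is lower in 238, the other in none, and the call is too close in 15; that count includes this pair. For a pair of the class that was not counted, estimate the difference at B3LYP-D3(BJ)/def2-SVP by the one at B3LYP/def2-SVP; eight times out of ten the two lie within 0.8 kcal/mol; in 238 of the 253 ranked pairs the lower member stays the same; single reaction energies are shifted more, but less than twice as much: 0.6 kcal/mol against 0.4 kcal/mol in the median; what is measured is the change of level, not the error of either level. This pair's own difference changes by 0.2 kcal/mol between the two settings, within the rule's 0.8 kcal/mol; the 3-pyridyl member stays the lower member, at B3LYP/def2-SVP and at B3LYP-D3(BJ)/def2-SVP.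

How often such an estimate holds was counted on some computed cases of the class; for further cases it may hold less often.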